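`C=CC[N+:8](=[CH2:7])[O-:1].C[C:4]#[CH:9]>>C=CC[N:8]1[CH2:7][C:4](C)=[CH:9][O:1]1`

`C=CC[N+:8](=[CH2:7])[O-:1].Cl[C:4]#[CH:9]>>C=CC[N:8]1[CH2:7][C:4](Cl)=[CH:9][O:1]1`

Each of the two reactions drawn here, read from left to right, is a 1,3-dipolar cycloaddition of a nitrone to an alkyne.

The one change between the two drawings is the group on C4 of the alkyne: a methyl group in the methyl member, a chlorine atom in the chloro member. The nitrone is the same molecule in both, with an allyl group on N8, a double bond C7-N8, a positive formal charge on N8 and a negative one on O1. The alkyne has a triple bond C4-C9, and C9 bears one hydrogen. In both members two bonds form, C7-C4 and O1-C9, and no bond is drawn as breaking. C7-N8 drops to a single bond, and C4-C9 drops to a double bond. The varied group sits directly on a reacting atom: C4 is the atom that takes the new bond to C7. Each product is a five-membered ring of O1, N8, C7, C4 and C9, with the double bond C4-C9 in the ring, the varied group still on C4 and the allyl group still on N8.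

A gap is called only where it is larger than 1.0 kcal/mol; the geometries come from B3LYP-D3(BJ)/def2-SVP for both kinds of energy, the harmonic frequencies from the same level; both members' barriers are counted from the separated molecules; all barriers here come from one level, B3LYP-D3(BJ)/def2-SVP, in the gas phase; the free energies are for 298.15 K, each molecule taken as an ideal gas at 1 atm; the free energy, unlike the electronic energy, counts that two separate molecules give up free motion to reach one saddle point.

The methyl member's barrier stands at 10.3 kcal/mol and the chloro member's at 7.7 kcal/mol in electronic energy; the chloro member's is the lower by 2.6 kcal/mol.

For the methyl member the barrier in free energy is 22.9 kcal/mol, for the chloro member it is 19.5 kcal/mol; the chloro member's is the lower by 3.4 kcal/mol.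

The barriers move by +12.6 kcal/mol for the methyl member and by +11.8 kcal/mol for the chloro member between electronic energy and free energy; the gap, the chloro member's barrier less the methyl member's, goes from -2.6 kcal/mol to -3.4 kcal/mol: a move of 0.8 kcal/mol.

Over 332 counted pairs, made of 337 reactions of this class, by size, the median move is 13.5 kcal/mol for a barrier and 0.4 kcal/mol for a gap, and eight gaps of ten move by 0.9 kcal/mol or less; counted over the 222 pairs whose gap is called in electronic energy: the same order in free energy in 196, the other order in none, too close to call in 26; the count takes in this pair too.

Turning to a further pair of the class, take the gap in electronic energy as the estimate of the gap in free energy, usually to within 0.9 kcal/mol; a single barrier is another matter: its median move, 13.5 kcal/mol, is at least twice the gap's, 0.4 kcal/mol; these numbers are on the change of the kind of energy alone, not on how true the harmonic treatment is.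

This pair's gap moves by 0.8 kcal/mol, within the allowance of 0.9 kcal/mol; and the order stands: the lower barrier is the chloro member's in electronic energy and in free energy.

How often such an estimate holds was counted on some computed cases of the class; for further cases it may hold less often.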